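You asked how tall the climb is in this step: `[Au+:3]<-1(<-[C:1]2N(c3c(cccc3C)C)C=CN2c2c(cccc2C)C)<-[C:2](#[C:4]1C)c1cn(/C=C/C=O)c(=O)nc1[NH2:5]>>[Au:3]([C:2]1c2cn(c(nc2[NH2+:5][C:4]=1C)=O)/C=C/C=O)<-[C:1]1N(c2c(cccc2C)C)C=CN1c1c(C)cccc1C`. Start at the far end, at the aldehyde of the enal chain. That chain ends on a ring nitrogen of a pyrimidinone, and the ring carbonyl sits beside this nitrogen. Walk on round the ring to the amino group N5, on the carbon next to the one that carries C2. From C2 the alkyne runs to C4, which bears a methyl group, and these alkyne carbons together hold Au3. Arrows mark atoms through which ligands lend electrons to the metal, and arrows from neighbouring carbons stand together for one side-on hold. In the starting complex Au3 carries a dixylyl imidazolylidene carbene. The energies and coordinates stem from a neural network potential named OrbMol v2. The whole is a cation with one charge, treated without a counterion. The step is the closure of a five-membered ring by a neighbouring heteroatom on a gold-bound alkyne. As drawn, C4-N5 forms while Au3-C4 breaks.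

The forecaster was given the structures, the type of step, the method and a remark on the start, and no number. The forecaster took the carbene for a strong donor whose xylyl flanks shielded the metal, which made the gold cation a reasonably strong activator, ready to accept C2 as a sigma ligand. It read the alkyne as already polarised, with gold slipping toward C2 and leaving C4, which could carry positive charge with its methyl group, open to attack. It judged N5 a poor nucleophile: its lone pair was delocalised into an electron-poor pyrimidinone, depleted further by the carbonyl and the enal, and attack had to pull that pair out of conjugation and leave a pyramidal ammonium-type centre. The forecaster judged the endo closure tight as well, with the rigid ring holding N5 away from the ideal approach and the alkyne forced to bend strongly within a small ring. With nothing in the gas phase to stabilise the charge on N5 and no base to take the proton, it called the step clearly uphill, despite the new carbon-nitrogen sigma bond and the strong gold-vinyl bond. From an uphill step it reasoned to a late saddle point, with the barrier only modestly above the reaction energy, the bond between C4 and N5 fairly advanced, and Au3-C4 stretched well toward its nonbonded product value.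

OrbMol v2 imitates ωB97M-V/def2-TZVPD, and a small network taught at that level on similar steps corrected the electronic energies. Zero-point energy is left out of the electronic energies. The zero is the first minimum, with gas-phase electronic energy. Your answer is that the step climbs over an activation barrier of 20.7 kcal/mol. A single starting conformer lies behind the barrier. On the barrier the forecaster gave 21.0 kcal/mol, which is 0.3 kcal/mol too high. The end lies 4.1 kcal/mol above the start, and the product form then sits behind a return barrier of 16.6 kcal/mol. For end minus start the forecast was 13.0 kcal/mol, 8.9 kcal/mol too high.

Now follow the atoms around the metal. In the reactant form Au3-C2 is 2.25 Å, at the transition state 2.07 Å, in the product form 2.04 Å. C2-C4 moves from 1.23 Å in the reactant form to 1.27 Å at the transition state and to 1.34 Å in the product form. The angle Au3-C2-C4 moves from 74° through 112° at the transition state to 128°. At the saddle point the angle C1-Au3-C2 is 178°, in the product form 179°. C4-N5 runs from 2.17 Å in the transition structure to 1.53 Å in the product form. For C4-N5 at the transition state the guess came to 1.85 Å, 0.32 Å too short. Au3-C4 goes from 2.25 Å through 2.81 Å at the transition state to 3.06 Å. For Au3-C4 in the transition structure the forecast came to 2.75 Å, 0.06 Å too short.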